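Question: what happens in the step `CC(C)C[C:7]1=[C:6](C)[CH2:4][S@@:5](=O)[O:2][CH2:3]1>>CC(C)C[C:7]([C:6](C)=[CH2:4])=[CH2:3].O=[S:5]=[O:2]`, how high is its barrier, and what does its transition state look like?

The forecaster thought that the carbon-sulfur bond of this ring would be long and weak beside the carbon-oxygen bond. It expected C4-S5 to stretch considerably further than C3-O2 in absolute terms at the transition state.

Read from the drawing, the reactant is a ring of six atoms: S5, O2, C3, C7, C6 and C4. Sulfur S5 bears one further oxygen outside the ring and is bonded to O2 and C4. C3 links O2 to C7, and C4 links S5 to C6. The double bond of the ring joins C6 to C7. C6 carries a methyl group and C7 carries an isobutyl group. To reach the products, C4-S5 and C3-O2 break. C4-C6 and C7-C3 rise to double bonds, C6-C7 drops to a single bond, and O2-S5 rises to a double bond. The carbon skeleton leaves as the diene `[CH2:4]=[C:6](C)[C:7](=[CH2:3])CC(C)C`, with C3 and C4 as its methylene ends, and the sulfur leaves with both its oxygens as `O=S=O`.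

The step drawn here, read from left to right, is a retro-hetero-Diels-Alder loss of sulfur dioxide from a sultine to a diene.

The forecaster reasoned that a ring of this type should lose sulfur dioxide under mild heating, and it inferred a figure for the barrier from that. The forecaster argued that the alkyl groups on C6 and C7 would stabilise the developing diene and lower the barrier somewhat against the unsubstituted parent. The forecaster judged the reaction energy to be close to neutral, and it concluded that the transition state should sit roughly midway between reactant and products.

Energies come next: here the level is ωB97M-V/def2-TZVP//B3LYP-D3(BJ)/def2-SVP in the gas phase, energies are told in electronic energy and a barrier is measured from the minimum at the reactant end of the path, save where something else is named. In the calculation, one set of structures, the saddle point and the minima on both sides as optimised at B3LYP-D3(BJ)/def2-SVP, gives a barrier in electronic energy above the minimum at the reactant end of the path in the gas phase of 16.8 kcal/mol at B3LYP-D3(BJ)/def2-SVP, 16.5 kcal/mol at B3LYP/6-31G(d), 15.6 kcal/mol at B3LYP-D3(BJ)/6-31G(d), 18.0 kcal/mol at PBE0-D3(BJ)/def2-TZVP and 20.5 kcal/mol at ωB97M-V/def2-TZVP. The blind forecast of 24.0 kcal/mol for the barrier in electronic energy above the minimum at the reactant end of the path at ωB97M-V/def2-TZVP//B3LYP-D3(BJ)/def2-SVP in the gas phase turned out 3.5 kcal/mol too high. The far end of the path lies at a reaction energy of 2.7 kcal/mol between the minima at the two ends of the path, in electronic energy at ωB97M-V/def2-TZVP//B3LYP-D3(BJ)/def2-SVP in the gas phase. The path runs in one stage.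

How much does a surrounding continuum move the barrier? The barrier, counted from the reactant at its lowest located minimum, moves by 0.1 kcal/mol on the way from the gas phase into the SMD (solvation model based on density) continuum model of toluene, at B3LYP-D3(BJ)/def2-SVP, in electronic energy: the two values count as about the same. With a different continuum, the barrier, counted from the reactant at its lowest located minimum, moves by 0.6 kcal/mol on the way from the gas phase into the SMD (solvation model based on density) continuum model of acetonitrile, at B3LYP-D3(BJ)/def2-SVP, in electronic energy: the two values count as about the same.

Now the geometry of the saddle point, an endo transition state in which the reacting atoms form a ring of six atoms. Take the sulfur side: the optimised structures have C4-S5 measuring 1.87 Å at the reactant end of the path and C4-S5 measuring 2.21 Å at the transition state. The forecast of 2.45 Å for C4-S5 turned out 0.24 Å too long. The oxygen side has C3-O2 measuring 1.45 Å at the reactant end of the path and C3-O2 measuring 1.99 Å at the transition state. The forecast of 2.05 Å for C3-O2 turned out 0.06 Å too long, which counts as a hit. The guess that C4-S5 would stretch considerably further than C3-O2 did not hold: C3-O2 lengthens more, though C4-S5 remains the longer bond.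

How far have the bonds come? For this question, the bond orders are of Wiberg's kind, in the IAO basis and the charges are IAO charges, at B3LYP-D3(BJ)/def2-SVP. The two breaking bonds stand at a C4-S5 bond order of 0.45 at the transition state and a C3-O2 bond order of 0.38. The carbon framework shows a C4-C6 bond order of 1.33, a C7-C3 bond order of 1.42 and a C6-C7 bond order of 1.38. The link between the atoms of the departing unit shows an O2-S5 bond order of 1.10.

The charges can be read in pairs, each atom at both points. The departing unit has O2 with a charge of -0.57 e at the reactant end of the path beside O2 with a charge of -0.70 e at the transition state. Its sulfur has S5 with a charge of 1.25 e at the reactant end of the path beside S5 with a charge of 1.27 e at the transition state. At the methylene end on the oxygen side stand C3 with a charge of -0.06 e at the reactant end of the path and C3 with a charge of -0.13 e at the transition state. At the one on the sulfur side stand C4 with a charge of -0.40 e at the reactant end of the path and C4 with a charge of -0.35 e at the transition state.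

Progress along each breaking bond gives the position of the saddle point. C4-S5 has covered 48% of the way to its product bond order, and C3-O2 has covered 59% of the way to its product bond order. The two breaking bonds have made 53% of their change in bond order on average. The blind forecast that the transition state would be central holds: this is a central transition state.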